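Which groups sit on the reacting atoms, as drawn? In `COC(=O)[N:5]=[N+:1]=[N-:4].C[C:8](C)=[CH2:2]>>COC(=O)[N:5]1[N:1]=[N:4][CH2:2][C:8]1(C)C` the azide `COC(=O)[N:5]=[N+:1]=[N-:4]` carries the ester group on N5, and the alkene `[CH2:2]=[C:8](C)C` carries two methyl groups on C8 and a methylene end at C2. Two bonds form, N5-C8 and N4-C2, and a ring of five atoms closes. C8-C2 and N5-N1 each drop to a single bond. The second member, `[CH2:2]=[C:8](C)S(C)(=O)=O`, meets the same azide and differs in one group: a methylsulfonyl group stands on C8 in place of one methyl. The change therefore sits directly on an atom that gains a bond. What has to be known is what such a change does to the step.

The forecaster reasoned that the ester on N5 would leave the azide short of electrons and in need of an alkene with a high filled orbital. The two methyl groups on C8 were expected to supply that orbital. The forecaster reasoned that the methylsulfonyl group would pull the filled orbital down and weaken the pairing. It also expected the size of this group on C8 to add distortion at the transition state. Both effects should push the same way, and the forecaster concluded that the methyl member would have the lower barrier; it guessed a figure for the gap as well.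

Unless something else is named, barriers are counted from the complex of the two partners and given in electronic energy, in the gas phase, at ωB97M-V/def2-TZVP//B3LYP-D3(BJ)/def2-SVP. On the order of the two members, the blind forecast that the methyl member would have the lower barrier holds: the barrier in electronic energy above the complex of the two partners at ωB97M-V/def2-TZVP//B3LYP-D3(BJ)/def2-SVP in the gas phase for the methylsulfonyl member, 28.5 kcal/mol, is higher than that for the methyl member, 23.7 kcal/mol. For the gap itself, the barrier in electronic energy above the complex of the two partners at ωB97M-V/def2-TZVP//B3LYP-D3(BJ)/def2-SVP in the gas phase of the methylsulfonyl member lies 4.8 kcal/mol above that of the methyl member. The blind forecast of 4.0 kcal/mol for the gap by which the methyl member would lie below the other, both barriers taken in electronic energy above the complex of the two partners at ωB97M-V/def2-TZVP//B3LYP-D3(BJ)/def2-SVP in the gas phase, came out 0.8 kcal/mol too small, which counts as a hit.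

What, then, do the two transition states look like? The group that was changed stands on C8, and the bond to ask about is N5-C8, then N4-C2 at the methylene end. For the bonds at each transition state, the bond orders are of Wiberg's kind, in the IAO basis, at B3LYP-D3(BJ)/def2-SVP. How far has each of these bonds come, in one member and in the other, and how evenly? The two members are about the same in the mean share of their change in bond order that the two forming bonds have made, the share of its change in bond order that N5-C8 has made, the share of its change in bond order that N4-C2 has made and the synchronicity, all at the transition state. Where on the path does each transition state stand? The transition state is early in both members.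

A sceptic also wants to see where the step ends, once the ring is closed. The reaction energy in electronic energy between the minima at the two ends of the path at ωB97M-V/def2-TZVP//B3LYP-D3(BJ)/def2-SVP in the gas phase for the methyl member, -27.9 kcal/mol, is lower than that for the methylsulfonyl member, -24.5 kcal/mol.

One question remains: does the picture of the barriers depend on the level used for the energies? The methyl member shows an 18.6 kcal/mol barrier in electronic energy above the complex of the two partners at B3LYP-D3(BJ)/def2-SVP in the gas phase for the methyl member. The methylsulfonyl member shows a 24.6 kcal/mol barrier in electronic energy above the complex of the two partners at B3LYP-D3(BJ)/def2-SVP in the gas phase for the methylsulfonyl member.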